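`Clc1ccc([C:4]#[N+:3][S-:7])cc1.C[C:9]#[CH:2]>>C[c:9]1[s:7][n:3][c:4](-c2ccc(Cl)cc2)[cH:2]1`

`Clc1ccc([C:4]#[N+:3][S-:7])cc1.c1coc([C:9]#[CH:2])c1>>Clc1ccc(-[c:4]2[n:3][s:7][c:9](-c3ccco3)[cH:2]2)cc1`

The pair shown is made of two reactions of a single class: from left to right as drawn, a 1,3-dipolar cycloaddition of a nitrile sulfide to an alkyne each time.

The single change between the two structures is the group on C9: a methyl group in the methyl member and, in the 2-furyl member, a 2-furyl group bound through the ring carbon next to the ring oxygen. On the left-hand side of each reaction stand two molecules. One is the nitrile sulfide, common to both members: a chain of C4, N3 and S7 with the triple bond C4-N3, a formal positive charge on N3, a formal negative charge on S7 and a para-chlorophenyl ring on C4. The other is a terminal alkyne with the triple bond C2-C9, a hydrogen on C2 and the varied group on C9. On the right-hand side stands one molecule, with a five-membered ring of C9, S7, N3, C4 and C2. This side has two bonds that the left-hand side has not: C4-C2 and S7-C9. No bond between labelled atoms is gone; C4-N3 and C2-C9, triple on the left-hand side, are ring bonds on the right-hand side, and the formal charges on N3 and S7 have no counterpart there. The varied group sits directly on C9, an atom whose bonds change, on both sides: on the left-hand side on the alkyne carbon that bears no hydrogen, on the right-hand side on the ring carbon bonded to S7 and C2.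

Two reaction energies within 1.0 kcal/mol of each other are too close to call; otherwise the more negative one is named as the lower; one definition serves both members: right-hand side less left-hand side, taken between the separate, relaxed molecules of the two sides; the level B3LYP-D3(BJ)/def2-SVP and electronic energy are common to the four reaction energies; reactants and products keep their gas-phase structures, and the solvent model is applied to these in a single-point calculation.

For the reaction energy in the gas phase the calculation returns -79.8 kcal/mol for the methyl member and -82.7 kcal/mol for the 2-furyl member: a difference of 2.9 kcal/mol, and the 2-furyl member lies lower.

The methyl member's reaction energy in a conductor-like polarizable continuum model of toluene amounts to -78.1 kcal/mol, the 2-furyl member's to -80.9 kcal/mol: the 2-furyl member is lower in reaction energy by 2.8 kcal/mol.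

On paper, the 2-furyl member's reaction forwards and the methyl member's backwards add up to an exchange, whose energy is the 2-furyl member's reaction energy less the methyl member's.

On going from the gas phase to the conductor-like model of toluene the reaction energy of the methyl member shifts by +1.7 kcal/mol, the one of the 2-furyl member by +1.8 kcal/mol; the difference was -2.9 kcal/mol and becomes -2.8 kcal/mol: a change of 0.1 kcal/mol.

Within the class (363 counted pairs from 281 reactions), one reaction energy shifts by 1.8 kcal/mol and a pair's difference by 0.2 kcal/mol (median sizes); in eight pairs out of ten the difference changes by 0.6 kcal/mol at most; of 186 pairs with a lower member in the gas phase, that member is still the lower in the conductor-like model of toluene in 176, the other one in none, and the call is too close in 10; that count includes this pair.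

If a further pair from the class is to be judged, no correction is applied: the difference in the gas phase is taken over in the conductor-like model of toluene, and eight times out of ten that misses by 0.6 kcal/mol or less; the ranking is kept in 176 of 186 ranked pairs; for a single reaction energy the median shift is 1.8 kcal/mol, two times the difference's 0.2 kcal/mol or more; the counts compare one setting with the other and give no verdict on the continuum model.

In this pair the difference changes by 0.1 kcal/mol, within the rule's 0.6 kcal/mol; the ranking is the same both times: the 2-furyl member lies lower in the gas phase and in the conductor-like model of toluene.

How often such an estimate holds was counted on some computed cases of the class; for further cases it may hold less often.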